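The ring of atoms in which the bonds change has six members, and it can be traced on the reaction as drawn: `c1coc(/[CH:6]=[CH:8]/[CH:3]=[CH2:7])c1.c1coc(C[CH:2]=[O:9])n1>>c1coc([C@@H:6]2[CH:8]=[CH:3][CH2:7][C@H:2](Cc3ncco3)[O:9]2)c1`. Going round it, C6, C8, C3 and C7 are the four-carbon chain of the diene `[CH2:7]=[CH:3]/[CH:8]=[CH:6]/c1ccco1`, with the furan ring on C6, and C2 and O9 are the aldehyde group of `[O:9]=[CH:2]Cc1ncco1`, whose carbon carries a methylene group and, through it, the oxazole ring. As drawn, from left to right, this step is a hetero-Diels-Alder reaction of a diene with a heterodienophile. Two bonds form. C7-C2 is a new bond between carbon and carbon, and C6-O9 is a new bond between carbon and oxygen. In the drawn product C3-C8 rises to a double bond, while C7-C3, C8-C6 and C2-O9 each drop to a single bond.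

One saddle point links these structures, and the height quoted for it comes with conditions attached. From where is it counted? How does it move when the same geometries are taken to other levels? What does a continuum medium change? The level is ωB97M-V/def2-TZVP//B3LYP-D3(BJ)/def2-SVP in the gas phase, the energies are given in electronic energy and a barrier is counted from the separated molecules, unless something else is named. For this endo transition state the calculation gives a barrier of 20.5 kcal/mol above the separated molecules, in electronic energy at ωB97M-V/def2-TZVP//B3LYP-D3(BJ)/def2-SVP in the gas phase.

The two partners also meet in a complex at the reactant end of the path, and that minimum is a starting point of its own. The same saddle point then carries a barrier of 23.0 kcal/mol above the complex of the two partners, in electronic energy at ωB97M-V/def2-TZVP//B3LYP-D3(BJ)/def2-SVP in the gas phase. The distance between the two zeros can also be read at the level that supplied the geometries. Counted from the complex of the two partners the barrier in electronic energy at B3LYP-D3(BJ)/def2-SVP in the gas phase is 4.1 kcal/mol higher than counted from the separated molecules. The depth of the complex is no sharp number here: in a double-zeta basis close partners borrow each other's basis functions, and that lowers both the complex and the transition state by a few kcal/mol against the separated molecules.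

What do other levels make of the same structures? Keeping the structures of the saddle point and of the minima on both sides as B3LYP-D3(BJ)/def2-SVP gave them, the barrier in electronic energy above the separated molecules in the gas phase is 15.1 kcal/mol at B3LYP-D3(BJ)/def2-SVP, 22.8 kcal/mol at B3LYP/6-31G(d), 13.8 kcal/mol at B3LYP-D3(BJ)/6-31G(d), 20.8 kcal/mol at ωB97X-D/def2-TZVP and 20.5 kcal/mol at ωB97M-V/def2-TZVP. Each of these has its own shift against the level of the geometries. Taking them in turn, going from B3LYP-D3(BJ)/def2-SVP to B3LYP/6-31G(d)//B3LYP-D3(BJ)/def2-SVP, in electronic energy in the gas phase, raises the barrier, counted from the separated molecules, by 7.7 kcal/mol. In the same comparison, going from B3LYP-D3(BJ)/def2-SVP to B3LYP-D3(BJ)/6-31G(d)//B3LYP-D3(BJ)/def2-SVP, in electronic energy in the gas phase, lowers the barrier, counted from the separated molecules, by 1.3 kcal/mol. Likewise, going from B3LYP-D3(BJ)/def2-SVP to ωB97X-D/def2-TZVP//B3LYP-D3(BJ)/def2-SVP, in electronic energy in the gas phase, raises the barrier, counted from the separated molecules, by 5.7 kcal/mol.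

Three further shifts remain. In the first of them, at B3LYP-D3(BJ)/def2-SVP, in electronic energy, a conductor-like polarizable continuum model of acetonitrile in place of the gas phase raises the barrier, counted from the separated molecules, by 1.9 kcal/mol. In the second, at B3LYP-D3(BJ)/def2-SVP, in electronic energy, the SMD (solvation model based on density) continuum model of acetonitrile in place of the gas phase raises the barrier, counted from the separated molecules, by 2.0 kcal/mol. In the third, at B3LYP-D3(BJ)/def2-SVP, in electronic energy, a conductor-like polarizable continuum model of toluene in place of the gas phase moves the barrier, counted from the separated molecules, by 1.0 kcal/mol: the two values count as about the same.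

The step leads to `[CH:3]1=[CH:8][C@@H:6](c2ccco2)[O:9][C@@H:2](Cc2ncco2)[CH2:7]1`, a six-membered ring with one oxygen, with the furan ring on C6 and the methylene group with its oxazole ring on C2. The step ends with a -20.0 kcal/mol reaction energy between the minima at the two ends of the path, in electronic energy at ωB97M-V/def2-TZVP//B3LYP-D3(BJ)/def2-SVP in the gas phase. The calculation also returns a -15.5 kcal/mol reaction energy between the minima at the two ends of the path, in electronic energy at B3LYP-D3(BJ)/def2-SVP in the gas phase.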